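Student: One saddle point seems to carry several barriers. Which number is the barrier of this step, and how do the others stand beside it?

Tutor: Let us begin with the drawing: `CN(C)[C:6](=[S:2])[O:8][CH2:5]/[CH:9]=[CH:4]/C1CCC1>>CN(C)[C:6]([S:2][C@@H:4](C1CCC1)[CH:9]=[CH2:5])=[O:8]`. On the left, C6 carries a dimethylamino group, a double bond to S2 and a single bond to O8. O8 sits on the methylene carbon C5, C5 is joined to C9, and C9 is double-bonded to C4, which bears a four-membered carbon ring. On the right, that same C4 holds the sulfur S2, and C5 has become a methylene end. Reading across, S2-C4 forms and O8-C5 breaks. The step drawn here, read from left to right, is a [3,3] rearrangement of an O-allylic thiono compound to the S-allylic thiolo compound, drawn as one step. At the transition state the reacting atoms form a ring of six atoms, in a chair shape.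

So what is open? How high does the saddle point stand above the reactant? How far does that height move from one kind of energy to the next, from one level to another, and from one medium to another?

We need a convention to start from: unless the sentence names something else, read every energy as electronic energy at ωB97M-V/def2-TZVP on geometries from B3LYP-D3(BJ)/def2-SVP in the gas phase and every barrier as measured from the reactant at its lowest located minimum. Our starting point is a barrier of 30.9 kcal/mol above the reactant at its lowest located minimum, in electronic energy at ωB97M-V/def2-TZVP//B3LYP-D3(BJ)/def2-SVP in the gas phase.

Now walk through the kinds of energy, one at a time. Zero-point energy comes next, and with it the step shows a barrier of 29.2 kcal/mol above the reactant at its lowest located minimum, in electronic energy with zero-point energy at ωB97M-V/def2-TZVP//B3LYP-D3(BJ)/def2-SVP in the gas phase.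

Enthalpy is the following kind, and here the step has a barrier of 28.8 kcal/mol above the reactant at its lowest located minimum, in enthalpy at ωB97M-V/def2-TZVP//B3LYP-D3(BJ)/def2-SVP in the gas phase.

Free energy comes after that, with a barrier of 30.8 kcal/mol above the reactant at its lowest located minimum, in free energy (harmonic, 1 atm) at ωB97M-V/def2-TZVP//B3LYP-D3(BJ)/def2-SVP in the gas phase.

The low modes can be treated differently, and the step then has a barrier of 29.9 kcal/mol above the reactant at its lowest located minimum, in free energy (low modes after Grimme, 1 atm) at ωB97M-V/def2-TZVP//B3LYP-D3(BJ)/def2-SVP in the gas phase.

One choice remains. The standard state of a free energy for a dissolved species is the fixed concentration to which that free energy is referred. With that reference, the harmonic treatment gives a barrier of 30.8 kcal/mol above the reactant at its lowest located minimum, in free energy (harmonic, 1 M) at ωB97M-V/def2-TZVP//B3LYP-D3(BJ)/def2-SVP in the gas phase.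

Now hold the structures still and change the level of theory: with the saddle point and the minima on both sides kept as optimised at B3LYP-D3(BJ)/def2-SVP, the barrier in electronic energy above the reactant at its lowest located minimum in the gas phase comes to 25.5 kcal/mol at B3LYP-D3(BJ)/def2-SVP, 28.3 kcal/mol at B3LYP/6-31G(d), 33.0 kcal/mol at M06-2X/6-31G(d), 30.3 kcal/mol at ωB97X-D/6-311+G(d,p) and 30.9 kcal/mol at ωB97M-V/def2-TZVP.

The medium is the last thing to vary. At B3LYP-D3(BJ)/def2-SVP, in electronic energy, a conductor-like polarizable continuum model of acetonitrile in place of the gas phase lowers the barrier, counted from the reactant at its lowest located minimum, by 1.8 kcal/mol. At B3LYP-D3(BJ)/def2-SVP, in electronic energy, a conductor-like polarizable continuum model of toluene in place of the gas phase moves the barrier, counted from the reactant at its lowest located minimum, by 0.9 kcal/mol: the two values count as about the same.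

That leaves the place where the step leads. The step has a reaction energy of -3.8 kcal/mol between the minima at the two ends of the path, in electronic energy at B3LYP-D3(BJ)/def2-SVP in the gas phase. It also has a reaction energy of -6.0 kcal/mol between the minima at the two ends of the path, in electronic energy at ωB97M-V/def2-TZVP//B3LYP-D3(BJ)/def2-SVP in the gas phase.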